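Notes to self on what "the barrier" of this cycloaddition means. Start with the drawn structures. In `Br[C:8]#[N+:4][O-:3]` the carbon C8 carries a bromine and is triply bonded to N4, which bears the formal positive charge; O3 at the other end bears the negative one. In `COC(=O)[C:9](Br)=[CH2:2]` the alkene carbon C9 carries both a bromine and the methyl ester group, while C2 is a plain methylene end. The product `COC(=O)[C@@:9]1(Br)[C:8](Br)=[N:4][O:3][CH2:2]1` is a five-membered ring.

Reading the bonds off the drawings: C8-C9 forms and O3-C2 forms. C8-N4 drops to a double bond, and C9-C2 drops to a single bond. At the saddle point the reacting atoms form a ring of five atoms, and the ester carbonyl group is given as s-cis to the reacting C9-C2 double bond.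

Questions I want answered. How high is the climb from the two free molecules to this saddle point? How does that one number move when the same geometries are fed to other levels? What does a continuum solvent do to it?

Convention before any number: what follows is electronic energy at ωB97M-V/def2-TZVP on geometries from B3LYP-D3(BJ)/def2-SVP in the gas phase wherever nothing else is named, with each barrier counted from the separated molecules. With that fixed, the saddle point has a barrier of 9.9 kcal/mol in electronic energy above the separated molecules at ωB97M-V/def2-TZVP//B3LYP-D3(BJ)/def2-SVP in the gas phase.

Now the same structures at all the levels side by side: with the saddle point and the minima on both sides kept as optimised at B3LYP-D3(BJ)/def2-SVP, the barrier in electronic energy above the separated molecules in the gas phase comes to 5.2 kcal/mol at B3LYP-D3(BJ)/def2-SVP, 13.5 kcal/mol at M06-2X/def2-TZVP, 8.0 kcal/mol at PBE0-D3(BJ)/def2-TZVP, 10.6 kcal/mol at ωB97X-D/def2-SVP and 9.9 kcal/mol at ωB97M-V/def2-TZVP. One saddle point, five numbers, and each is a correct quote of its own setting.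

Next, each shift against the level that made the geometries. For the hybrid with the triple-zeta basis, going from B3LYP-D3(BJ)/def2-SVP to PBE0-D3(BJ)/def2-TZVP//B3LYP-D3(BJ)/def2-SVP, in electronic energy in the gas phase, raises the barrier, counted from the separated molecules, by 2.8 kcal/mol. For the range-separated functional in the same basis as the geometry, going from B3LYP-D3(BJ)/def2-SVP to ωB97X-D/def2-SVP//B3LYP-D3(BJ)/def2-SVP, in electronic energy in the gas phase, raises the barrier, counted from the separated molecules, by 5.4 kcal/mol. For the remaining one, going from B3LYP-D3(BJ)/def2-SVP to M06-2X/def2-TZVP//B3LYP-D3(BJ)/def2-SVP, in electronic energy in the gas phase, raises the barrier, counted from the separated molecules, by 8.3 kcal/mol.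

Last, the medium, with the geometry's own level kept. For toluene there are two models: going from the gas phase to a conductor-like polarizable continuum model of toluene at B3LYP-D3(BJ)/def2-SVP, in electronic energy, moves the barrier, counted from the separated molecules, by 0.9 kcal/mol, which counts as about the same, and going from the gas phase to the SMD (solvation model based on density) continuum model of toluene at B3LYP-D3(BJ)/def2-SVP, in electronic energy, moves the barrier, counted from the separated molecules, by 0.7 kcal/mol, which counts as about the same. For acetonitrile, going from the gas phase to a conductor-like polarizable continuum model of acetonitrile at B3LYP-D3(BJ)/def2-SVP, in electronic energy, raises the barrier, counted from the separated molecules, by 1.8 kcal/mol. With the other acetonitrile model, going from the gas phase to the SMD (solvation model based on density) continuum model of acetonitrile at B3LYP-D3(BJ)/def2-SVP, in electronic energy, moves the barrier, counted from the separated molecules, by 0.7 kcal/mol, which counts as about the same.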